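You have two bonds to deal with in `CC(=O)OC[N+:4]([BH-:6](C)C)=[CH2:7]>>CC(=O)OC[N:4]([B:6](C)C)[CH3:7]`: H6-C7 has to be made and B6-H6 has to be broken. As drawn, from left to right, this step is a hydride shift from boron to carbon in the Lewis adduct of a borane and an imine. The step starts from the Lewis adduct of the borane and the imine, and the B-N bond stays; the saddle point and the path are computed here for that adduct alone, in the gas phase. What do you have on the left? One molecule, neutral overall, and as drawn it carries two opposite formal charges: plus on N4, minus on B6. What sits at the boron end? B6 holds two methyl groups, and H6 is its one hydrogen. What sits at the carbon end? C7 is a terminal methylene carbon with two hydrogens of its own, joined by a double bond to N4. N4 also bears an acetoxymethyl arm, a methylene carbon that links it to the oxygen of an acetate ester. And on the right? Again one molecule, `C[B:6](C)[N:4]([CH3:7])COC(C)=O`, and this one has no formal charge anywhere. C7-N4 drops to a single bond. C7 is now a methyl group on N4, and H6 is the third hydrogen of that group. How many atoms does B6 hold? Count them: four on the left, three on the right. The class is one in which one molecule becomes another; geometries, harmonic frequencies and energies are all computed at B3LYP-D3(BJ)/def2-SVP in the gas phase; both reaction energies are taken between the reactant and the product, each at its lowest located minimum, the reactant side's energy being taken off the product side's. This step's reaction energy is -39.8 kcal/mol in electronic energy and -38.2 kcal/mol with zero-point energy: a correction of +1.6 kcal/mol. Zero-point energy is what vibrations hold even at absolute zero; no molecule is gained or lost here, so the correction reflects stiffer or softer vibrations, not more or fewer of them. Taking every class together, over 14,077 computed steps in which one molecule becomes another, none larger than 26 non-hydrogen atoms, the middle one of the corrections is 0.0 kcal/mol; four in five stay between -0.9 kcal/mol and +1.8 kcal/mol; without a class to go by, the estimate is the electronic reaction energy itself, give or take 1.8 kcal/mol. Narrowed to this class (90 counted steps) the median correction is +1.8 kcal/mol and four in five fall between +1.1 kcal/mol and +2.8 kcal/mol; the step told here stands inside that range. The finer rule puts the reaction energy with zero-point energy of a further step of the class at its electronic reaction energy plus 1.8 kcal/mol, margin 1.0 kcal/mol, as far as that range reaches from the median; neither margin says how accurate a reaction energy is at this level: each measures the spread of the correction. Here the rule by the count of molecules leaves -39.8 kcal/mol as it stands, and the calculation gives -38.2 kcal/mol: a gap of 1.6 kcal/mol, inside that rule's margin of 1.8 kcal/mol. The class's rule, worked likewise: -39.8 kcal/mol plus 1.8 kcal/mol gives -38.0 kcal/mol, 0.2 kcal/mol from the computed -38.2 kcal/mol, inside the class's margin of 1.0 kcal/mol; here the class's rule comes nearer.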